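The ring of `COC(=O)[c:5]1[n:7][n:3][cH:9][n:10][n:1]1` is six-membered, with four nitrogens and two carbons: the ester group sits on C5 and a hydrogen on C9, and these two carbons lie opposite each other in the ring. Its partner `c1csc([C:2]#[CH:8])c1` is a terminal alkyne: C8 carries a hydrogen, and C2 carries a thiophene ring, attached through the ring carbon next to sulfur. The product side is a single molecule, `COC(=O)[C@@:5]12[N:7]=[N:3][C@@H:9]([N:10]=[N:1]1)[C:2](c1cccs1)=[CH:8]2`. As drawn, from left to right, this step is a Diels-Alder reaction of an azine with an alkyne.

Two bonds form, C5-C8 and C9-C2. The first links the ester-bearing ring carbon to the hydrogen-bearing end of the alkyne, and the second links the hydrogen-bearing ring carbon to the thiophene-bearing end. Each new bond joins carbon to carbon, and no new bond involves a nitrogen. As drawn, no bond breaks outright. In the six-membered ring, C5-N7, C5-N1, N3-C9 and N10-C9 each drops to a single bond, while N7-N3 and N1-N10 each rises to a double bond. The triple bond C8-C2 of the alkyne is a double bond in the product. C5 and C9 are the two bridgeheads of a bicyclic skeleton, linked by three two-atom bridges: N7-N3, N1-N10 and C8-C2. The drawing gives both bridgeheads a defined configuration.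

Each reaction energy is the difference between the separate, relaxed molecules of the two sides: what the product side has, less what the reactant side has; in this class two molecules become one; geometries, harmonic frequencies and energies are all computed at B3LYP-D3(BJ)/def2-SVP in the gas phase. In electronic energy the reaction energy is -45.0 kcal/mol, with zero-point energy -41.9 kcal/mol: this step's correction comes to +3.1 kcal/mol. Zero-point energy is what vibrations hold even at absolute zero, and the correction is its change from the reactant side to the product side; one molecule made from two has more vibrations than the two had together. Over all 30,156 computed steps in which two molecules become one, whatever their class, none larger than 28 non-hydrogen atoms, +4.5 kcal/mol is the median correction, and from +3.4 kcal/mol to +5.6 kcal/mol lie four in five; a step of an unknown class can go by the rule by the count of molecules: add 4.5 kcal/mol to its electronic reaction energy, with a margin of 1.1 kcal/mol. That margin comes from the classes counted, most of them cycloadditions, and holds less often outside them. Within the class, over 182 counted steps, the correction has its median at +3.5 kcal/mol; +3.0 kcal/mol to +3.9 kcal/mol holds four of five; this step's own correction lies inside that range. The reaction energy with zero-point energy of a further step of this class is estimated as its electronic reaction energy plus 3.5 kcal/mol, the margin being 0.5 kcal/mol (how far that range reaches from its median: at least four in five of the counted steps stay within that margin); neither margin says how accurate a reaction energy is at this level: each measures the spread of the correction. For this step the estimate by the count of molecules is -40.5 kcal/mol, the computed value -41.9 kcal/mol: 1.4 kcal/mol away, outside the count's margin of 1.1 kcal/mol. The class's rule yields -45.0 kcal/mol plus 3.5 kcal/mol, that is -41.5 kcal/mol, and leaves 0.4 kcal/mol to the computed -41.9 kcal/mol: inside the class's margin of 0.5 kcal/mol; on this step the class's rule is the closer of the two.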